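`CC(=O)[C@@H:2]1[CH2:1][C:6](c2ccccc2)=[N:7]1`

An acetyl group sits on C2 and a phenyl group on C6 in the reactant of `CC(=O)[C@@H:2]1[CH2:1][C:6](c2ccccc2)=[N:7]1>>CC(=O)/[CH:2]=[N:7]\[C:6](c1ccccc1)=[CH2:1]`. The step drawn here, read from left to right, is a four-electron ring opening of a 1-azetine.

How is the reactant built? It holds a four-membered ring of three carbons and one nitrogen. The ring runs C1, C2, N7, C6 and closes at C1. C6 and N7 share the one double bond of that ring, and the phenyl group stands directly on C6. N7 carries neither hydrogen nor substituent. C1 is a methylene carbon, bonded to C2, to C6 and to its two hydrogens. C2 carries one hydrogen beside the acetyl group, which is bonded to it through the carbonyl carbon, and C2 is the one stereocentre of the molecule.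

Which bonds change? All four bonds of the ring take part. C1-C2 breaks, and it is the only bond that is lost outright. C1-C6 rises to a double bond. N7-C2 rises to a double bond. C6-N7 drops to a single bond. No bond forms between atoms that were apart in the reactant. Every hydrogen stays on the carbon that carried it, the acetyl group stays on C2 and the phenyl group stays on C6.

What is new in the product? An open chain stands where the four-membered ring stood, and the phenyl ring is the only ring left. The two new double bonds lie on either side of the C6-N7 single bond. C1 is now a methylene end, and C2, bearing its hydrogen and the acetyl group, is a stereocentre no longer.

In this class one molecule passes through the saddle point; level, geometries and harmonic frequencies: B3LYP-D3(BJ)/def2-SVP, gas phase; both barriers count from the reactant at its lowest located minimum. Zero-point energy is what a molecule's vibrations keep at absolute zero; a barrier takes in its change from starting point to saddle point. A correction of -1.7 kcal/mol leads from 33.1 kcal/mol in electronic energy to 31.4 kcal/mol with zero-point energy. Four in five of 329 counted reactions of the class show a correction from -2.1 kcal/mol to -1.5 kcal/mol, median -1.8 kcal/mol. A margin of 0.3 kcal/mol around the electronic barrier less 1.8 kcal/mol took in at least four in five of these reactions: keep it for a further reaction. For this reaction the median correction gives 31.3 kcal/mol, the computed barrier 31.4 kcal/mol: a gap of 0.1 kcal/mol, inside the margin.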